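`CC(C)(C)[C:6](=[CH2:2])[CH2:1][Se@@:3](C)=[O:7]`

You have two bonds to settle here, C2-O7 to make and C1-Se3 to break, in this step: `CC(C)(C)[C:6](=[CH2:2])[CH2:1][Se@@:3](C)=[O:7]>>CC(C)(C)[C:6]([CH2:2][O:7][Se:3]C)=[CH2:1]`. The step drawn here, read from left to right, is a [2,3]-sigmatropic rearrangement of an allylic sulfoxide or selenoxide (the Mislow-Evans type). What is the reactant? It is an allylic selenoxide: Se3 carries a methyl group, a double bond to O7 and the methylene carbon C1, and C1 is joined to C6. C6 bears a tert-butyl group and a double bond to the terminal methylene carbon C2. What is the product? In it O7 links C2 to Se3, and the neighbours of Se3 are O7 and its methyl group. Which other bonds change in the drawing? C6-C1 rises to a double bond, C2-C6 drops to a single bond, and Se3-O7 drops to a single bond. What shape do the reacting atoms take at the saddle point? They form a ring of five atoms. The reactant is drawn with a defined configuration at Se3, and the product has no stereocentre. Every barrier is taken from the reactant at its lowest located minimum; no structure was relaxed in a solvent model: each such model acts on the gas-phase geometries as they are; the level is B3LYP-D3(BJ)/def2-SVP throughout, and the kind of energy is electronic. The barrier of this step is 9.2 kcal/mol in the gas phase, 12.6 kcal/mol in a conductor-like polarizable continuum model of acetonitrile; that makes a shift of +3.4 kcal/mol. Looking at all 157 counted steps of this class, the shifts centre on a median of +2.8 kcal/mol, with eight of ten inside +1.9 kcal/mol to +3.4 kcal/mol; this step belongs to those counted and lies at the upper edge of that span. For a further step that belongs to this class, add 2.8 kcal/mol to its barrier in the gas phase to estimate the one in the conductor-like model of acetonitrile; the margin on that is 0.9 kcal/mol (so far does the span reach from its median); the margin tells how well the one medium's barrier can stand in for the other's, nothing on the continuum model's accuracy. Carried out on this step, the rule gives 9.2 kcal/mol plus 2.8 kcal/mol, that is 12.0 kcal/mol, and the calculation in the conductor-like model of acetonitrile has 12.6 kcal/mol; the gap, 0.6 kcal/mol, lies inside the margin; with nothing added the gap would be 3.4 kcal/mol.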